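`O=c1o[cH:1][c:5](C(F)(F)F)[cH:6][cH:9]1.CCOC(=O)[C:3]#[CH:7]`

Notes to self on the pyrone step. C1 sits next to the ring oxygen of the pyrone, C9 sits next to the lactone carbonyl, and C5, bonded to C1, carries the trifluoromethyl group. On the alkyne, C3 bears the ethyl ester group and C7 bears only its hydrogen. The step as drawn: `O=c1o[cH:1][c:5](C(F)(F)F)[cH:6][cH:9]1.CCOC(=O)[C:3]#[CH:7]>>CCOC(=O)[C:3]1=[CH:7][C@@H:1]2OC(=O)[C@H:9]1[CH:6]=[C:5]2C(F)(F)F`. As drawn, from left to right, this step is a Diels-Alder reaction of a 2-pyrone with an alkyne. Two bonds form, C1-C7 and C9-C3, and nothing breaks in this step. The lactone stays in the drawn product as a bridge, with C1 on its oxygen and C9 on its carbonyl. That product has one double bond between C3 and C7 and another between C5 and C6.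

Now the forecast, made from the structures alone. The forecaster judged both partners to be electron-poor, so it expected a weak orbital match. It also expected the barrier to be pushed up by what the pyrone ring loses and by bending the alkyne. It reasoned that the climb out of the complex of the two partners should add to that. The forecaster mistook C1, which is really the electrophilic end of the diene, for the most nucleophilic carbon of the pyrone, and reasoned that the ester group should make C7 the electrophilic end of the alkyne. From that supposed pairing one would expect C1-C7 to change before C9-C3. The forecaster reasoned that the energy released in forming two sigma bonds from pi bonds should give a central transition state. It expected one passage over a single transition state with no intermediate.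

Conventions for the path: unless something else is named, an energy here is an electronic energy at B3LYP-D3(BJ)/def2-SVP in the gas phase, and a barrier is counted from the complex of the two partners. Also, by bond order is meant the Wiberg bond order in the IAO basis. The bonds to watch are C9-C3 and C1-C7: 4% into the stretch of the path in which the bonds change, the electronic energy at B3LYP-D3(BJ)/def2-SVP in the gas phase stands at 13.6 kcal/mol above the complex of the two partners; C9-C3 is 2.74 Å long (bond order 0.04), C1-C7 is 2.49 Å long (0.08).

Where does the transition state lie? The transition state comes at 37% of the stretch of the path in which the bonds change. The blind forecast that the transition state would be central does not hold: judged by how far the bond changes have come at the transition state, 34% on average (under 40% early, over 60% late), the transition state is early; the per cent of the stretch says where it lies on the way, which is another measure. At the transition state, C9-C3 is less advanced than C1-C7.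

How high is the climb? The calculation gives a barrier in electronic energy above the complex of the two partners at ωB97M-V/def2-TZVP//B3LYP-D3(BJ)/def2-SVP in the gas phase that comes to 27.0 kcal/mol. Beside it stands a barrier in electronic energy above the complex of the two partners at B3LYP-D3(BJ)/def2-SVP in the gas phase that comes to 24.4 kcal/mol. The blind forecast of 26.0 kcal/mol for the barrier in electronic energy above the complex of the two partners at B3LYP-D3(BJ)/def2-SVP in the gas phase lies 1.6 kcal/mol over the calculated value and counts as a hit.

And the sequence of the two new bonds? The blind forecast that C1-C7 would change before C9-C3 along the path has the numbers leaning for it: they put C1-C7 ahead, though not by enough on every measure for a firm call. As for the shape of the path, the forecast that the path would run in one stage holds: along the path the bonds change in one stage.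

Back to C9-C3 and C1-C7: 75% into the stretch of the path in which the bonds change, the electronic energy at B3LYP-D3(BJ)/def2-SVP in the gas phase stands at 0.9 kcal/mol above the complex of the two partners; C9-C3 is 1.98 Å long (bond order 0.69), C1-C7 is 1.59 Å long (0.91). The point at 75% of that stretch is not the path's end: its energy stands 35.8 kcal/mol above the minimum at the product end of the path. The calculation finds a reaction energy of -34.9 kcal/mol in electronic energy between the minima at the two ends of the path at B3LYP-D3(BJ)/def2-SVP in the gas phase.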